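An ethyl group on one ring and a fused benzene ring on the other flank the central bond in `c1c[cH:4][c:2](-[c:7]2[n:5]nc(Nc3ccc(cc3)CC(=O)N)c3[c:1]2cccc3)[c:6](c1)[CH2:3]C` (case A), where C2 of a benzene ring is bonded to C7 of a six-membered ring holding two adjacent nitrogens. A hydroxymethyl group on one ring and a fused thiophene ring on the other flank the central bond in `c1c(Cc2[s:16][c:12]3[c:8](-[n:10]4[c:13]([CH2:11]O)c(C(NCCO)=O)c([n:14]4)C)[cH:9]ccc3c2)cccc1C(F)(F)F` (case B), where N10 of a pyrazole ring is bonded to C8 of the benzene half of a benzothiophene. Further out, case A carries an amino nitrogen leading to a benzene ring with a primary amide arm at its para position, while case B carries a methyl group and a hydroxyethyl amide on the pyrazole, plus a benzyl group with a trifluoromethyl substituent on the thiophene ring.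

The step, each time, is a turn about the bond between two aromatic rings, by way of the flat form. Case A joins two six-membered rings through carbon, whereas case B joins a five-membered ring through its nitrogen to a six-membered ring. The coordinates and energies were taken from OrbMol v2, a neural network potential. Both drawings offer the same four kinds of neighbour, yet the kinds are shared out differently: in case A the bare nitrogen stands on the ring with the fused edge, and in case B it stands on the ring with the methylene carbon.

Of the four atoms beside the axis of case A, C6 bears a methylene carbon, C4 bears a hydrogen, C1 belongs to a fused ring and N5 is bare. Which edge meets which as the rings pass? In the flat form of case A C6 lines up with N5, and C4 with C1. Numbers mean gas-phase electronic energy, counted from the starting form. The path reaches a saddle point 16.2 kcal/mol above the start for case A, and the end of case A lies at 0.0 kcal/mol against the start, which counts as level. A single starting conformer stands behind each barrier. The twist about C2-C7 of case A is about 70° before the turn, 12° in the transition structure and about 65° after the turn. At the saddle point, where C6 of case A meets N5, H3···N5 is down to 2.23 Å. The potential stands in for ωB97M-V in def2-TZVPD.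

The second drawing pairs its edges in another way. Of the four atoms beside the axis of case B, N14 is bare, C13 bears a methylene carbon, C9 bears a hydrogen and C12 belongs to a fused ring. Going through the plane brings C13 of case B past C9 and N14 past C12. The path crosses a barrier of 7.6 kcal/mol for case B, with 6.3 kcal/mol for the reverse step of case B. The second minimum of case B sits 1.3 kcal/mol above the first. The twist about N10-C8 of case B moves from about 45° through 11° in the transition structure to about 55°. On the edge where C13 of case B faces C9, the closest contact at the saddle point is H11···H9 at 1.73 Å. Where N14 of case B passes C12, the nearest approach is N14···S16 at 2.66 Å. One transition state was computed per molecule, and others may exist. Set side by side, the two paths can now be read as one comparison, with an ethyl edge and a six-membered partner in the first drawing, and a hydroxymethyl edge and a five-membered ring in the second. From case B to case A the barrier goes up by 8.6 kcal/mol. That figure compares whole molecules, with their amide arms and outer rings attached. These molecules differ in more than the groups beside the axis.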